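What did the forecaster have in front of it? It had the structures, the bonds that change, the setting of the calculation and the question asked, and it had not one number from the calculation. You can look at the same drawing: `c1cc(ccc1)C(=O)c1c(N)nc(s1)N([C:2]([O:9][C:3](C)([CH3:1])C)=[O:5])CC=C>>n1c(c(C(c2ccccc2)=O)sc1N(CC=C)[C:2](=[O:9])[OH:5])N.[CH2:1]=[C:3](C)C`

Read left to right, the step is a loss of isobutene from a tert-butyl carbamate.

Read the labels with me. C2 is the carbamate carbon. It bears O5 by a double bond, O9 by a single bond, and a nitrogen that carries an allyl group and a ring. O9 joins C3, the tertiary carbon, and C3 carries C1, a methyl carbon that holds H1. On the right of the arrow, O5-H1 forms, O9-C3 breaks and C1-H1 breaks. C2-O5 turns into a single bond, C2-O9 becomes double and C3-C1 becomes double.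

What can you not read off that drawing? You cannot read the height of the barrier, and you cannot read the lengths at the transition state. Those the forecaster had to reason out.

Take the barrier. The forecaster reasoned that the benzoyl group makes the thiazole ring electron-poor. It thought that the amino group offsets this in part. It reasoned that the ring competes for the nitrogen lone pair. The carbamate should then be a somewhat better leaving group, and its carbonyl oxygen should remain reasonably basic. The forecaster expected this to lower the barrier slightly. The forecaster argued that charge separation gets no help in the gas phase. The forecaster concluded with one figure for the barrier.

And H1? The forecaster pictured the tert-butyl part as cation-like at the transition state. It reasoned that this weakens the C1-H1 bond of the methyl group. It argued that O5 should be a strong base. H1 was expected to sit nearer C1 than O5.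

Now you turn to the calculation.

Energies and coordinates are those of a neural network potential, OrbMol v2. The potential aims to copy ωB97M-V/def2-TZVPD. The electronic energies were corrected by a small network taught on related steps at the potential's target DFT level.

Gas-phase electronic energy is meant, counted from the minimum at the start of the path.

So how high is the climb? This step has a barrier that comes to 39.2 kcal/mol. The blind guess of 37.0 kcal/mol for the barrier turned out 2.2 kcal/mol too low. The path began from one initial conformer.

What separates the two sides of the step? The computation yields a reaction energy that comes to 10.6 kcal/mol between the path's two minima, the products staying together as one complex.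

Next you want the geometry, and the heavy atoms are the place to begin. The optimised reactant structure has O9-C3 of length 1.47 Å at the path's start. Set beside it, the computed geometry shows O9-C3 at 2.25 Å at the transition state.

How do the bonds around that carbon and oxygen look in terms of bond order? The bond orders are Wiberg's, computed with GFN2-xTB. The computed structure carries a bond order of 0.16 for O9-C3 at the saddle point, a bond order of 1.38 for C2-O5 and a bond order of 1.46 for C2-O9. The remaining carbon pair shows a bond order of 1.36 for C3-C1. The two bonds at H1 carry a bond order of 0.25 for O5-H1 and a bond order of 0.56 for C1-H1.

Where does that put H1 in ångströms? Look at the bond that forms. The acid on the right of the arrow has O5-H1 measuring 0.98 Å at the end of the path. Set beside that, the computation returns O5-H1 of length 1.44 Å at the saddle point. The guess of 1.33 Å for O5-H1 turned out 0.11 Å too short.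

And the bond that H1 leaves? You can compare C1-H1 at 1.09 Å at the path's reactant end with C1-H1 of length 1.24 Å at the saddle. The guess of 1.28 Å for C1-H1 was 0.04 Å too long. Zero-point energy is missing from the electronic energies, while a hydrogen moves in this step.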